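`CO[C:9]([O:2][CH2:4][C:1](NC(C)=O)=[CH2:8])=[CH2:5]`

We start with what sits on which atom. C1 carries an acetamido group in one reactant, `[CH2:8]=[C:1]([CH2:4][O:2][C:9](=[CH2:5])OC)NC(C)=O`, and a 4-pyridyl ring in the other, `[CH2:5]=[C:9](OC)[O:2][CH2:4][C:1](=[CH2:8])c1ccncc1`. The rest is alike in both: C4 is a methylene joined to O2, C8 is the methylene end of the double bond to C1, and C9 carries a methoxy group, O2 and the methylene C5. Drawn out for the acetamido member, the reaction is `CO[C:9]([O:2][CH2:4][C:1](NC(C)=O)=[CH2:8])=[CH2:5]>>CO[C:9](=[O:2])[CH2:5][CH2:8][C:1](NC(C)=O)=[CH2:4]`. We see C5-C8 form and O2-C4 break in the same step. The group we vary stands on C1, which is bonded to both C4 and C8: next to the two reacting carbons, and in neither of those two bonds.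

The forecaster reasoned that a group on C1 could not strongly stabilise charge on C4 or C8. It expected the 4-pyridyl ring to act almost like a plain aryl group, with a small effect on the barrier. The forecaster pictured O2 gaining negative charge as its bond to C4 loosened. It expected the amide hydrogen to make a contact with O2 that should favour the transition state over the reactant. The forecaster concluded that the acetamido member should have the lower barrier. It also guessed a margin between the two.

What follows is electronic energy at ωB97M-V/def2-TZVP on geometries from B3LYP-D3(BJ)/def2-SVP in the gas phase, with each barrier counted from the reactant at its lowest located minimum, wherever nothing else is named. The blind forecast that the acetamido member would have the lower barrier does not hold: the barrier in electronic energy above the reactant at its lowest located minimum at ωB97M-V/def2-TZVP//B3LYP-D3(BJ)/def2-SVP in the gas phase for the acetamido member, 27.0 kcal/mol, is higher than that for the 4-pyridyl member, 23.9 kcal/mol. On the size of the gap, the blind forecast of 2.0 kcal/mol for the gap by which the acetamido member would lie below the other, both barriers taken in electronic energy above the reactant at its lowest located minimum at ωB97M-V/def2-TZVP//B3LYP-D3(BJ)/def2-SVP in the gas phase, came out 5.1 kcal/mol too large. Read from the 4-pyridyl member to the acetamido member, the barrier in electronic energy above the reactant at its lowest located minimum at ωB97M-V/def2-TZVP//B3LYP-D3(BJ)/def2-SVP in the gas phase of the acetamido member lies 3.1 kcal/mol above that of the 4-pyridyl member.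

We turn now to the transition states, with one convention for the board: bond orders are Wiberg bond orders in the IAO basis and charges are IAO charges, at B3LYP-D3(BJ)/def2-SVP. The group on C1 stands next to C8, where the new bond forms. How far apart are the two carbons of that bond? At the forming bond, C5-C8 at the transition state of the 4-pyridyl member, 2.33 Å, is shorter than that bond at the transition state of the acetamido member, 2.44 Å. C4 is the other neighbour of C1, and it is the carbon that parts from O2. At the breaking bond, O2-C4 at the transition state of the 4-pyridyl member, 1.77 Å, is shorter than that bond at the transition state of the acetamido member, 1.84 Å. Within the acetamido member, at the transition state of the acetamido member, O2-C4 is further along than C5-C8. Along the path, the transition state is early in both members.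

Next we write the charges beside the two neighbours of C1. On these carbons, the charge on C4 at the transition state of the 4-pyridyl member, -0.09 e, is more positive than that at the transition state of the acetamido member, -0.13 e, and the charge on C8 at the transition state of the 4-pyridyl member, -0.22 e, is more positive than that at the transition state of the acetamido member, -0.25 e. Further round the reacting atoms, the two members are about the same in the charge on C5 and the charge on O2, all at the transition state.

Where does the step end? On the product side, the reaction energy in electronic energy between the reactant and the product, each at its lowest located minimum at ωB97M-V/def2-TZVP//B3LYP-D3(BJ)/def2-SVP in the gas phase for the 4-pyridyl member, -37.2 kcal/mol, is higher than that for the acetamido member, -39.5 kcal/mol.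

And the C5-C8 distance at the transition state, does it go with the barrier in this pair?

In this pair the lower barrier in electronic energy above the reactant at its lowest located minimum at ωB97M-V/def2-TZVP//B3LYP-D3(BJ)/def2-SVP in the gas phase goes with the shorter C5-C8 distance at the transition state.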